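Which bond at boron changes first in this step: `c1coc([C:3]#[C:8][CH2:7][B:1]2OCCO2)c1.FC(F)(F)[CH:5]=[O:6]>>FC(F)(F)[C@H:5]([C:3](c1ccco1)=[C:8]=[CH2:7])[O:6][B:1]1OCCO1`? The step drawn here, read from left to right, is a propargylboration of an aldehyde, in which the far end of the triple bond takes the carbonyl carbon over a ring of six. Partner A is `[C:8](#[C:3]c1ccco1)[CH2:7][B:1]1OCCO1`, which bears B1, C3, C7 and C8, and partner B is `[O:6]=[CH:5]C(F)(F)F`, which bears C5 and O6. In partner A, C3 carries a furan ring and is triple-bonded to C8, and C8 is joined to the methylene carbon C7. C7 bears B1, and B1 sits in a five-membered ring with two oxygen atoms. In partner B, the carbonyl carbon C5 carries a hydrogen atom and the trifluoromethyl group, and O6 is its carbonyl oxygen. Reading across the arrow, two bonds form, C3-C5 and B1-O6, and one breaks, C7-B1. Elsewhere in the drawing, C8-C7 rises to a double bond, the triple bond C3-C8 drops to a double bond, and O6-C5 drops to a single bond. The three carbons C3, C8 and C7 thus end as a chain of two double bonds, and boron ends on O6. Three questions stay open: how far has each of these bonds come at the saddle point, which way does charge pass between the partners, and how high is the climb?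

The optimised saddle point has a single imaginary frequency of 192i cm-1 and, for the reacting bonds, 2.28 Å for C3-C5 and 1.62 Å for B1-O6 and 1.71 Å for C7-B1 at the transition state. Which bond carries the motion through it? Of the stretching of the three forming and breaking bonds in the imaginary mode, C3-C5 makes up 71%. The bond orders are of Wiberg's kind, in the IAO basis and the charges are IAO charges, at B3LYP-D3(BJ)/def2-SVP. How far has each bond come? B1-O6 stands at 55% of its change in bond order at the transition state, while C3-C5 stands at 24% of its change in bond order. C7-B1 stands at 24% of its change in bond order. At boron, along the path B1-O6 changes before C7-B1. On average the three forming and breaking bonds stand at 34% of their change in bond order at the transition state, and the saddle point is early. Along the path the bonds change in one stage.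

Which way does charge pass? The gap from the HOMO of partner A to the LUMO of partner B at B3LYP-D3(BJ)/def2-SVP, 3.5 eV, is smaller than the gap from the HOMO of partner B to the LUMO of partner A at B3LYP-D3(BJ)/def2-SVP, 7.8 eV. Partner B has given up 0.04 e of charge at the transition state, and partner A has taken up 0.04 e of charge at the transition state.

For the energies, the level is ωB97M-V/def2-TZVP//B3LYP-D3(BJ)/def2-SVP in the gas phase, the energies are given in electronic energy and a barrier is counted from the complex of the two partners, unless something else is named. How high is the climb? The calculation gives a barrier of 17.3 kcal/mol above the complex of the two partners, in electronic energy at ωB97M-V/def2-TZVP//B3LYP-D3(BJ)/def2-SVP in the gas phase. Where does the step end? It closes with a -35.0 kcal/mol reaction energy between the minima at the two ends of the path, in electronic energy at ωB97M-V/def2-TZVP//B3LYP-D3(BJ)/def2-SVP in the gas phase.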